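Exam question: in the step `COC(=O)C[C:5]#[C:6][CH2:3][O:4][S@:1](C)=O>>COC(=O)C[C:5](=[C:6]=[CH2:3])[S@@:1](C)(=O)=[O:4]`, which bonds change, what sits at the reacting atoms, and how does the barrier of the step behave? As drawn, from left to right, this step is a [2,3] rearrangement of a propargyl sulfinate to an allenyl sulfone.

C5-S1 has to form and C3-O4 has to break. The reactant is a methyl ester whose methylene carbon is joined to C5 of a carbon-carbon triple bond, C5-C6. C6 carries C3, a methylene carbon, and C3 carries O4. O4 is singly bonded to S1, and S1 also bears a methyl group and one doubly bonded oxygen. In the product C5-C6 drops to a double bond and C6-C3 rises to a double bond, so C5, C6 and C3 make up an allene. C5 holds S1 and the methylene carbon of the ester arm, and C3 is a terminal methylene with two hydrogens. O4-S1 rises to a double bond, and S1 is a sulfone sulfur with four neighbours: the methyl carbon, C5, O4 and the other oxygen. At the saddle point the reacting atoms S1, O4, C3, C6 and C5 form a ring of five atoms.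

No structure was relaxed in a solvent model: each such model acts on the gas-phase geometries as they are; as its zero a barrier has the reactant at its lowest located minimum; the barriers told here are electronic energies, all at B3LYP-D3(BJ)/def2-SVP. From the gas phase to a conductor-like polarizable continuum model of toluene this step's barrier goes from 33.1 kcal/mol to 32.7 kcal/mol: the change of medium shifts the barrier by -0.4 kcal/mol. Looking at all 79 counted steps of this class, the barrier shifts by a median of -1.0 kcal/mol, in eight of ten steps by -1.6 kcal/mol to -0.7 kcal/mol; this step, itself counted, lies above that span. When a further step of the class is taken up, the estimate of the barrier in the conductor-like model of toluene is the value in the gas phase less 1.0 kcal/mol; the margin that goes with the estimate is 0.6 kcal/mol, the farthest that the span runs from its median; the margin is on the shift alone, not on how true the continuum model is; at 0.6 kcal/mol the margin is over half of the median's 1.0 kcal/mol: the rule says which way the barrier shifts rather than how far. Worked through for this step, 33.1 kcal/mol less 1.0 kcal/mol equals 32.1 kcal/mol; in the conductor-like model of toluene the calculation finds 32.7 kcal/mol; the gap, 0.6 kcal/mol, lies inside the margin; had nothing been taken off, only 0.4 kcal/mol would lie between the two: this step is served better without the rule; a step past the span's end nearer the median may still be inside the margin, which goes by the longer side. The def2-SVP basis is too small for the bonds of oxidised sulfur. On the same geometries the more reliable ωB97M-V/def2-TZVP gives this step a gas-phase barrier of 27.3 kcal/mol.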